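How far does the barrier of this step shift between the two kinds of calculation, and what should I allow for on a next step of its class?

Let us start from the drawing, `C/[CH:4]=[NH+:7]/[CH-:9]O.N[CH:1]=O>>C[CH2:4][NH:7][CH:9](O)[C:1](N)=O`. In the left-hand molecule, C4 carries a methyl group and one hydrogen and is double-bonded to N7. N7 bears one hydrogen and a formal positive charge, and it is also bonded to C9. C9 carries a hydroxyl group, one hydrogen and a formal negative charge, so the molecule is neutral overall. Its partner is formamide, whose C1 carries an amino group, a doubly bonded oxygen and H1.

In this step, as in every member of its class, a carbon-carbon bond forms, a carbon-hydrogen bond forms, a carbon-hydrogen bond breaks and a carbon-nitrogen double bond becomes a single bond; the members are steps that start from two molecules, all from a public data set and recomputed here. Of a structure only the changing bonds, and which of them have an atom in common, decide on membership; 10 non-hydrogen atoms is the largest member's size.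

Now take the changes atom by atom. The C9-C1 bond forms and joins the two molecules. The C1-H1 bond breaks, and the C4-H1 bond forms, which hands H1 from the formamide carbon to C4. C4-N7 drops to a single bond. In the product, C4 is the methylene carbon of an ethyl group on N7, and N7 is a neutral amine nitrogen. C9 now bears C1, whose amide carbon has lost its hydrogen.

Geometries from B3LYP-D3(BJ)/def2-SVP; on them electronic energies in the gas phase, barriers from the separated molecules. Between B3LYP/def2-SVP and B3LYP-D3(BJ)/def2-SVP this step's barrier moves by -5.7 kcal/mol: from 12.4 kcal/mol to 6.7 kcal/mol. The class's own record, 78 steps computed alike: a median move of -5.6 kcal/mol, eight of ten from -7.5 kcal/mol to -4.2 kcal/mol: this step lies inside that span. The barrier at B3LYP-D3(BJ)/def2-SVP of a next step computed alike is estimated by its barrier at B3LYP/def2-SVP with the class's median added, give or take 1.9 kcal/mol: the sum lay that near in eight of ten or more of the steps counted. Two distances for this step: 5.7 kcal/mol between its barriers at B3LYP/def2-SVP and at B3LYP-D3(BJ)/def2-SVP as they stand, 0.1 kcal/mol once the median is added (6.8 kcal/mol): the latter is within the allowance. This step belongs to the 78 steps counted.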